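Which bonds change in the reaction `O=[C:2]=[CH2:7].BrC=[C:5]=[O:1]>>O=[C:2]1[CH2:7]/[C:5](=C\Br)[O:1]1`, and how high is its barrier?

Start with the groups on and next to the reacting atoms. In `[CH2:7]=[C:2]=O` the central carbon C2 carries a terminal oxygen on one side and the methylene end C7 on the other, both by double bonds, and C7 bears two hydrogens and nothing else. In `[O:1]=[C:5]=CBr` the central carbon C5 carries O1 on one side and, on the other, a carbon that bears the bromine and one hydrogen. The bromine thus sits on the carbon next to C5, and no reacting atom carries it. Each reactant has one central carbon with two double bonds, and none of the drawn structures bears a formal charge.

Now read the product `O=[C:2]1[CH2:7]/[C:5](=C\Br)[O:1]1`. It holds a ring of four atoms: C2, C7, C5 and O1. The reactant `[CH2:7]=[C:2]=O` contributes C2 and C7 to this ring, and `[O:1]=[C:5]=CBr` contributes C5 and O1. Two bonds form, and each joins one reactant to the other: C7-C5 is a new carbon-carbon bond and C2-O1 a new carbon-oxygen bond. C7-C2 drops to a single bond, and C5-O1 drops to a single bond. The terminal oxygen stays doubly bonded to C2, which is now the carbonyl carbon of a ring ester, bonded to O1 and C7. C7 keeps its two hydrogens and stands as a ring methylene between C2 and C5. C5 keeps its double bond to the carbon with the bromine, and that carbon stands outside the ring. Every atom of both reactants ends up in the product.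

That leaves the height of the barrier for this change.

No structure was relaxed in a solvent: each number there rests on single points at the gas-phase geometries and is set against the gas phase; energies are electronic, at B3LYP-D3(BJ)/def2-SVP, the barrier counted from the complex of the two partners; 0.5 kcal/mol or less counts as about the same.

For this saddle point the calculation gives a barrier of 18.3 kcal/mol in the gas phase.

Acetonitrile lowers the barrier by 8.1 kcal/mol in the conductor-like model and lowers it by 8.8 kcal/mol in SMD.

Toluene lowers the barrier by 4.3 kcal/mol in the conductor-like model and lowers it by 4.2 kcal/mol in SMD.

In the conductor-like model the barrier comes out 3.8 kcal/mol lower in acetonitrile than in toluene.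

Charges are IAO charges.

The labelled atoms are, as drawn, the methylene carbon C7 and the central carbon C2 of the reactant without bromine, and the central carbon C5 and the oxygen O1 of the reactant with bromine; at them C7-C5 and C2-O1 form, and C7-C2 and C5-O1 each drop to a single bond.

Signs aside, the labelled atoms bear about as much charge at the transition state as at the reactant end of the path.

Of every 100 steps computed alike whose labelled atoms bear about as much charge, signs aside, at the transition state, acetonitrile in the conductor-like model lowers the barrier in 51, leaves it about the same in 33 and raises it in 16: this step is one of the 51 with the lower barrier; in SMD acetonitrile lowers this step's barrier.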